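`C[c:5]1c(=O)o[cH:6][cH:1][cH:2]1.CO[C:3]#[CH:4]`

A methyl group sits on C5, next to the lactone carbonyl carbon, and a methoxy group sits on C3, in the reaction as drawn: `C[c:5]1c(=O)o[cH:6][cH:1][cH:2]1.CO[C:3]#[CH:4]>>CO[C:3]1=[CH:4][C@@:5]2(C)C(=O)O[C@@H:6]1[CH:1]=[CH:2]2`. The step drawn here, read from left to right, is a Diels-Alder reaction of a 2-pyrone with an alkyne. The pyrone is a six-membered ring of C5, C2, C1, C6, the ring oxygen and the carbonyl carbon. C6 carries a hydrogen and is bonded to the ring oxygen, whereas C5 carries the methyl group and no hydrogen. The alkyne is methoxyacetylene, with a hydrogen on its terminal carbon C4. Two bonds form: C5-C4 joins that terminal carbon to the methyl-bearing ring carbon, and C6-C3 joins the oxygen-bearing alkyne carbon to the ring carbon beside the ring oxygen. C4-C3 drops to a double bond. C5-C2 and C1-C6 each drop to a single bond, and C2-C1 rises to a double bond. In the product, C5 and C6 are bridgeheads linked by three two-atom bridges: C4-C3, C2-C1, and the carbonyl carbon with the ring oxygen. The geometries are those optimised in the gas phase, and a solvent model enters by single-point energies on them; every barrier is taken from the separated molecules; every barrier here is an electronic energy at B3LYP-D3(BJ)/def2-SVP. The barrier of this step is 17.9 kcal/mol in the gas phase, 18.7 kcal/mol in a conductor-like polarizable continuum model of toluene, a shift of +0.8 kcal/mol with the change of medium. With 389 steps of this class counted, the shift of the barrier has +0.7 kcal/mol as its median and +0.3 kcal/mol to +1.2 kcal/mol as the span of eight in ten; this step belongs to those counted and lies within that span. If a further step of this class is in question, the class's rule gives that step's barrier in the conductor-like model of toluene as the one in the gas phase plus 0.7 kcal/mol, the margin being 0.5 kcal/mol, the span's greatest distance from the median; such a margin leaves the continuum model's own error aside; more than half of the median shift is margin here (0.5 kcal/mol of 0.7 kcal/mol): the direction carries to a further step, the size much less so. With this step's own numbers the rule reads 17.9 kcal/mol plus 0.7 kcal/mol, or 18.6 kcal/mol; the barrier computed in the conductor-like model of toluene is 18.7 kcal/mol, a distance of 0.1 kcal/mol, inside the margin; had nothing been added, 0.8 kcal/mol would lie between the two.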